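On seeing `O=[N+]([O-])c1ccc([C:6]#[N+:7][O-:8])cc1.CC(=O)[C:9]#[CH:3]>>CC(=O)[c:9]1[c:6](-c2ccc([N+](=O)[O-])cc2)[n:7][o:8][cH:3]1`, the forecaster reasoned that the nitrophenyl group would pull electron density away from the dipole. As drawn, from left to right, this step is a 1,3-dipolar cycloaddition of a nitrile oxide to an alkyne. Partner A is `O=[N+]([O-])c1ccc([C:6]#[N+:7][O-:8])cc1`, which bears C6, N7 and O8, and partner B is `[CH:3]#[C:9]C(C)=O`, which bears C3 and C9.

C6 carries the nitrophenyl ring and stands at one end of the chain of C6, N7 and O8, with O8 at the other end. C9 carries the acetyl group, and C3 is the terminal alkyne carbon, which bears a hydrogen. Two bonds form, C6-C9 and O8-C3, and they close the drawn product's ring of five atoms: C3, C9, C6, N7 and O8.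

The forecaster concluded that C6 would be the more electrophilic terminus and O8 the nucleophilic end. In the forecaster's view the acetyl group should make C3 the electron-poor alkyne carbon and leave C9 comparatively electron-rich. It reasoned that each new bond would therefore join an electrophilic end to a nucleophilic one, and that this pairing would favour orbital overlap. The forecaster thought both partners electron-poor overall, so the frontier gap would not be especially small. It also expected the ring to form against some contact between the aryl and acetyl groups, which would end up adjacent. The forecaster concluded that the barrier should stand somewhat above those of very well matched pairs.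

For the transition state, the forecaster reasoned that the polarized carbon C6 would meet the richer alkyne carbon C9, so that C6-C9 should have come further than O8-C3. The forecaster assumed that O8 would be the stiffer end, and here mistook it for the less nucleophilic one, though in a nitrile oxide the oxygen is the more nucleophilic end. It expected both forming distances to stay long, with C6-C9 the shorter and O8-C3 the longer. The forecaster argued that the step should release much energy because a new aromatic ring would arise from a dipole and an alkyne. It concluded that the transition state should therefore lie on the reactant side, and that it would be an early transition state.

Turning to the calculation, the level is PBE0-D3(BJ)/def2-TZVP//B3LYP-D3(BJ)/def2-SVP in the gas phase, the energies are given in free energy (harmonic, 1 M) and a barrier is counted from the complex of the two partners, unless something else is named. The saddle point linking the two ends of the path has a single imaginary frequency of 422i cm-1, and the path has a single stage. Of the stretching of the two forming bonds in the imaginary mode, C6-C9 makes up 59%.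

The frontier orbitals come next. Partner A offers the HOMO of partner A at -7.2 eV at B3LYP-D3(BJ)/def2-SVP and the LUMO of partner A at -3.1 eV at B3LYP-D3(BJ)/def2-SVP. Partner B offers the HOMO of partner B at -7.4 eV at B3LYP-D3(BJ)/def2-SVP and the LUMO of partner B at -1.8 eV at B3LYP-D3(BJ)/def2-SVP. Between the two molecules, the gap from the HOMO of partner A to the LUMO of partner B at B3LYP-D3(BJ)/def2-SVP, 5.4 eV, is larger than the gap from the HOMO of partner B to the LUMO of partner A at B3LYP-D3(BJ)/def2-SVP, 4.3 eV.

Distortion and interaction are the terms at the saddle point: the 17.3 kcal/mol of electronic energy to distort partner A, the 6.2 kcal/mol of electronic energy to distort partner B and the electronic interaction energy of -17.0 kcal/mol between them add up to the barrier of 6.5 kcal/mol in electronic energy above the separated molecules at B3LYP-D3(BJ)/def2-SVP in the gas phase. The electronic distortion energy of partner B at B3LYP-D3(BJ)/def2-SVP in the gas phase, 6.2 kcal/mol, is smaller than that of partner A, 17.3 kcal/mol. The climb from the complex comes out as an 18.0 kcal/mol barrier in free energy (harmonic, 1 M) above the complex of the two partners at PBE0-D3(BJ)/def2-TZVP//B3LYP-D3(BJ)/def2-SVP in the gas phase. The blind forecast of 19.0 kcal/mol for the barrier in free energy (harmonic, 1 M) above the complex of the two partners at PBE0-D3(BJ)/def2-TZVP//B3LYP-D3(BJ)/def2-SVP in the gas phase proved 1.0 kcal/mol too high, which counts as a hit. Across the whole step the calculation has a -71.5 kcal/mol reaction energy in free energy (harmonic, 1 M) between the minima at the two ends of the path at PBE0-D3(BJ)/def2-TZVP//B3LYP-D3(BJ)/def2-SVP in the gas phase.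

The geometry of the saddle point is the next question. Its carbon-carbon contact shows C6-C9 at 2.30 Å at the transition state. The forecast of 2.20 Å for C6-C9 proved 0.10 Å too short, which counts as a hit. The carbon-oxygen contact shows O8-C3 at 2.16 Å. The forecast of 2.45 Å for O8-C3 proved 0.29 Å too long. The guess that C6-C9 would be the shorter of the two forming distances did not hold. The new ring at the close of the path has C6-C9 at 1.46 Å at the product end of the path and O8-C3 at 1.33 Å.

As for how bonds and atoms are described from here on, by bond order is meant the Wiberg bond order in the IAO basis, by charge the IAO charge, at B3LYP-D3(BJ)/def2-SVP. Charge passes between the two molecules at the saddle point: partner A has given up 0.04 e of charge at the transition state, and partner B has taken up 0.04 e of charge at the transition state. Within the partners, the optimised structure keeps N7-O8 with a bond order of 1.41 at the transition state, C6-N7 with a bond order of 2.11 and C9-C3 with a bond order of 2.54. For the forming pair, the bond order of C6-C9 at the transition state, 0.23, and that of O8-C3, 0.26, are about the same. On the scale from reactant to product, C6-C9 stands at 20% of its change in bond order at the transition state, and O8-C3 stands at 21% of its change in bond order. The two forming bonds have made 20% of their change in bond order on average, with a synchronicity of 0.98 at the transition state. The blind forecast that the transition state would be early holds: this is an early transition state.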